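We write the step on the board: `CN(C)C(=O)[CH2:3][C:5](C)(C)[Se@:1](C)=[O:6]>>CN(C)C(=O)[CH:3]=[C:5](C)C.C[Se:1][OH:6]`. Two bonds break and one forms: H3-C3 and C5-Se1 break, and H3-O6 forms. C3-C5 rises to a double bond, and Se1-O6 drops to a single bond.

As drawn, from left to right, this step is a selenoxide syn elimination.

Let us read along the reactant, `CN(C)C(=O)[CH2:3][C:5](C)(C)[Se@:1](C)=[O:6]`. O6 is bonded to Se1, Se1 to C5, C5 to C3, and C3 carries H3. C5 also bears two methyl groups, C3 bears the dimethylamide carbonyl group, and Se1 keeps its own methyl group. On the product side we have two molecules. The carbon skeleton ends up as `C[C:5](C)=[CH:3]C(=O)N(C)C`, and Se1 leaves with O6 and H3 as `C[Se]O`.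

The saddle point and the minima on both sides are optimised at B3LYP-D3(BJ)/def2-SVP, and every other level here is a single point on those structures. The saddle point is s-cis: the non-reacting carbonyl group on C3 has its oxygen on the same side of its bond to C3 as the forming double bond C3-C5.

How high is this saddle point above the reactant, and what do the other levels give for the same structures? To begin with the energies, unless something else is named, an energy here is an electronic energy at B3LYP-D3(BJ)/def2-SVP in the gas phase and a barrier is counted from the reactant at its lowest located minimum. At the geometry's own level we have a barrier of 11.2 kcal/mol in electronic energy above the reactant at its lowest located minimum at B3LYP-D3(BJ)/def2-SVP in the gas phase. The first single point gives a barrier of 14.5 kcal/mol in electronic energy above the reactant at its lowest located minimum at B3LYP-D3(BJ)/6-31G(d)//B3LYP-D3(BJ)/def2-SVP in the gas phase. The second single point gives a barrier of 14.8 kcal/mol in electronic energy above the reactant at its lowest located minimum at PBE0-D3(BJ)/def2-TZVP//B3LYP-D3(BJ)/def2-SVP in the gas phase.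

Now the reaction energies, taken in the same order. The geometry's own level gives a reaction energy of 1.1 kcal/mol in electronic energy between the separate, relaxed molecules of the two sides at B3LYP-D3(BJ)/def2-SVP in the gas phase. Next on the board comes a reaction energy of 3.7 kcal/mol in electronic energy between the separate, relaxed molecules of the two sides at B3LYP-D3(BJ)/6-31G(d)//B3LYP-D3(BJ)/def2-SVP in the gas phase. The last entry is a reaction energy of 4.9 kcal/mol in electronic energy between the separate, relaxed molecules of the two sides at PBE0-D3(BJ)/def2-TZVP//B3LYP-D3(BJ)/def2-SVP in the gas phase.

We return to the barrier and ask how far each single point stands from the geometry's own level. Taking them in turn, from B3LYP-D3(BJ)/def2-SVP to B3LYP-D3(BJ)/6-31G(d)//B3LYP-D3(BJ)/def2-SVP the barrier, counted from the reactant at its lowest located minimum, rises by 3.3 kcal/mol; both barriers are in electronic energy in the gas phase. Then, from B3LYP-D3(BJ)/def2-SVP to PBE0-D3(BJ)/def2-TZVP//B3LYP-D3(BJ)/def2-SVP the barrier, counted from the reactant at its lowest located minimum, rises by 3.6 kcal/mol; both barriers are in electronic energy in the gas phase.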